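`CC(=O)[CH:7]=[N+:4]=[N-:8].C[Si](C)(C)OC[C:6]#[CH:9]`

Two bonds have to be made, C7-C9 and N8-C6. Nothing has to be broken outright: C7-N4 drops to a single bond, and C9-C6, the triple bond of the alkyne, drops to a double bond.

The reaction as drawn is `CC(=O)[CH:7]=[N+:4]=[N-:8].C[Si](C)(C)OC[C:6]#[CH:9]>>CC(=O)[C@H:7]1[N:4]=[N:8][C:6](CO[Si](C)(C)C)=[CH:9]1`.

The step drawn here, read from left to right, is a 1,3-dipolar cycloaddition of a diazo compound to an alkyne.

Where was the saddle point found? It and the minima on both sides were optimised at B3LYP-D3(BJ)/def2-SVP in gas phase, and every other level here is a single point on those geometries. At the saddle point the reacting atoms form a ring of five atoms. Its shape is s-trans: the oxygen of the non-reacting carbonyl group on C7 lies on the side of its bond to C7 away from the double bond C7-N4.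

How high is the barrier at the geometry's own level, what do the other levels give, and how far does each stand from the first? What follows is electronic energy at B3LYP-D3(BJ)/def2-SVP in the gas phase, with each barrier counted from the separated molecules, wherever nothing else is named. The calculation finds a 12.6 kcal/mol barrier in electronic energy above the separated molecules at B3LYP-D3(BJ)/def2-SVP in the gas phase.

What do the single points give? Take the level that changes only the basis set, which has a 10.9 kcal/mol barrier in electronic energy above the separated molecules at B3LYP-D3(BJ)/6-31G(d)//B3LYP-D3(BJ)/def2-SVP in the gas phase. Next come two levels that share a method and differ in basis set, and the first of them yields a 16.1 kcal/mol barrier in electronic energy above the separated molecules at M06-2X/6-311+G(d,p)//B3LYP-D3(BJ)/def2-SVP in the gas phase. The second of that pair has an 18.2 kcal/mol barrier in electronic energy above the separated molecules at M06-2X/def2-TZVP//B3LYP-D3(BJ)/def2-SVP in the gas phase. The remaining level, with its own method, comes out with a 16.3 kcal/mol barrier in electronic energy above the separated molecules at ωB97M-V/def2-TZVP//B3LYP-D3(BJ)/def2-SVP in the gas phase.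

What energy separates the two sides of the step? The geometry's own level puts it at a -49.6 kcal/mol reaction energy in electronic energy between the separate, relaxed molecules of the two sides at B3LYP-D3(BJ)/def2-SVP in the gas phase. In the same order of levels, the first single point has a -52.4 kcal/mol reaction energy in electronic energy between the separate, relaxed molecules of the two sides at B3LYP-D3(BJ)/6-31G(d)//B3LYP-D3(BJ)/def2-SVP in the gas phase. The second has a -48.4 kcal/mol reaction energy in electronic energy between the separate, relaxed molecules of the two sides at M06-2X/6-311+G(d,p)//B3LYP-D3(BJ)/def2-SVP in the gas phase. The third has a -45.3 kcal/mol reaction energy in electronic energy between the separate, relaxed molecules of the two sides at M06-2X/def2-TZVP//B3LYP-D3(BJ)/def2-SVP in the gas phase. The fourth has a -50.8 kcal/mol reaction energy in electronic energy between the separate, relaxed molecules of the two sides at ωB97M-V/def2-TZVP//B3LYP-D3(BJ)/def2-SVP in the gas phase.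

That leaves the distance of each barrier from the one at the geometry's own level, again level by level. For the first single point, set against B3LYP-D3(BJ)/def2-SVP, B3LYP-D3(BJ)/6-31G(d)//B3LYP-D3(BJ)/def2-SVP lowers the barrier, counted from the separated molecules, by 1.7 kcal/mol; both barriers are in electronic energy in the gas phase. For the second, set against B3LYP-D3(BJ)/def2-SVP, M06-2X/6-311+G(d,p)//B3LYP-D3(BJ)/def2-SVP raises the barrier, counted from the separated molecules, by 3.5 kcal/mol; both barriers are in electronic energy in the gas phase. For the third, set against B3LYP-D3(BJ)/def2-SVP, M06-2X/def2-TZVP//B3LYP-D3(BJ)/def2-SVP raises the barrier, counted from the separated molecules, by 5.6 kcal/mol; both barriers are in electronic energy in the gas phase. For the fourth, set against B3LYP-D3(BJ)/def2-SVP, ωB97M-V/def2-TZVP//B3LYP-D3(BJ)/def2-SVP raises the barrier, counted from the separated molecules, by 3.7 kcal/mol; both barriers are in electronic energy in the gas phase.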